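The forecaster could see the drawn structures, the bonds that change, the level and the medium; it could see no number of the calculation. The reaction as drawn is `Fc1ccccc1[C:6]([CH:7]=[C:10]=[O:8])=[O:4].[CH2:3]=[O:1]>>Fc1ccccc1[C:6]1=[CH:7][C:10](=[O:8])[O:1][CH2:3][O:4]1`. As drawn, from left to right, this step is a [4+2] cycloaddition of an alpha-oxoketene with a carbonyl compound to a 1,3-dioxin-4-one. Partner A is `[O:8]=[C:10]=[CH:7][C:6](=[O:4])c1ccccc1F`, which bears O4, C6, C7, O8 and C10, and partner B is `[CH2:3]=[O:1]`, which bears O1 and C3.

In partner A, C7 is joined to C6, which bears O4 and the fluorinated aryl ring. C10 is the central ketene carbon and bears O8. In partner B, C3 is doubly bonded to O1. Two bonds form: O4-C3 and C10-O1. In the product, O4 and O1 are linked through C3. The product carries a six-membered ring. As drawn, C6-C7 rises to a double bond, O4-C6 drops to a single bond, C7-C10 drops to a single bond and C3-O1 drops to a single bond.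

The forecaster pictured O1 giving a lone pair to C10 and O4 closing onto C3 with a lone pair of its own. The forecaster reasoned that this route should need no orbital crossing and no twisting, and that this should keep the barrier low. The forecaster argued that the acyl group and the electron-poor fluorinated aryl ring should make C10 strongly electrophilic. It expected C10-O1 to be partly made at the saddle point. The closure at O4-C3 was expected to be the weaker interaction, since a neutral carbonyl oxygen would be adding to a carbon of moderate electrophilicity. That bond should still be long at the saddle point, and the forecaster expected it to be clearly the longer of the two. The forecaster assumed that the small partner B should favour a compact saddle point. It reasoned that the strongly exothermic ring closure should place that saddle point early on the path.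

The level is ωB97M-V/def2-TZVP//B3LYP-D3(BJ)/def2-SVP in the gas phase and the energies are given in enthalpy, unless something else is named; a barrier is counted from the complex of the two partners. The saddle point has a single imaginary frequency of 176i cm-1, and along the path the bonds change in one stage. Over the whole step the calculation gives a -26.3 kcal/mol reaction energy in enthalpy between the minima at the two ends of the path at ωB97M-V/def2-TZVP//B3LYP-D3(BJ)/def2-SVP in the gas phase. Among the frontier orbitals, the gap from the HOMO of partner A to the LUMO of partner B at B3LYP-D3(BJ)/def2-SVP, 5.9 eV, is larger than the gap from the HOMO of partner B to the LUMO of partner A at B3LYP-D3(BJ)/def2-SVP, 5.4 eV. On reshaping the partners, the electronic distortion energy of partner A at B3LYP-D3(BJ)/def2-SVP in the gas phase, 10.6 kcal/mol, is larger than that of partner B, 1.3 kcal/mol. Opposite this cost stands an electronic interaction energy of -12.9 kcal/mol between the two distorted partners at the transition state at B3LYP-D3(BJ)/def2-SVP in the gas phase. The climb from the complex comes out as a barrier of 9.0 kcal/mol in enthalpy above the complex of the two partners at ωB97M-V/def2-TZVP//B3LYP-D3(BJ)/def2-SVP in the gas phase. The blind forecast of 11.0 kcal/mol for the barrier in enthalpy above the complex of the two partners at ωB97M-V/def2-TZVP//B3LYP-D3(BJ)/def2-SVP in the gas phase was 2.0 kcal/mol too high, which counts as a hit.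

The optimised structure has O4-C3 at 2.16 Å at the transition state. The forecast of 2.30 Å for O4-C3 was 0.14 Å too long, which counts as a hit. For the other new bond the structure has C10-O1 at 2.14 Å. The forecast of 1.85 Å for C10-O1 was 0.29 Å too short. The two new bonds are thus much closer in length than in the forecast, which had O4-C3 clearly the longer. The product end of the path has O4-C3 at 1.41 Å at the product end of the path and C10-O1 at 1.38 Å.

Charges are IAO charges and bond orders are Wiberg bond orders in the IAO basis, at B3LYP-D3(BJ)/def2-SVP. The saddle point carries a C6-C7 bond order of 1.19 at the transition state, an O4-C6 bond order of 1.60 and a C7-C10 bond order of 1.48. Alongside these stand a C3-O1 bond order of 1.76 and an O8-C10 bond order of 2.07. For the two new bonds, the bond order of O4-C3 at the transition state, 0.18, and that of C10-O1, 0.18, are about the same. O4-C3 makes up 30% of the stretching of the two forming bonds in the imaginary mode, and C10-O1 makes up 70% of the stretching of the two forming bonds in the imaginary mode. O4-C3 stands at 17% of its change in bond order at the transition state, and C10-O1 stands at 18% of its change in bond order. On average the two forming bonds stand at 17% of their change in bond order. On the position of the saddle point along the path: the blind forecast that the transition state would be early holds: the transition state is early.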